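In `O=[S@@:6](Cc1ccccc1)[O:2][CH2:8][CH:9]=[CH2:7]>>O=[S@:6](Cc1ccccc1)([CH2:7][CH:9]=[CH2:8])=[O:2]`, C7-S6 is the bond to be made and C8-O2 the bond to be broken. As drawn, from left to right, this step is a [2,3] rearrangement of an allyl sulfinate to an allyl sulfone.

What is the molecule on the left? Sulfur S6 carries three partners: an unlabelled oxygen by a double bond, a benzyl group through its methylene carbon, and O2 by a single bond. O2 bears an allyl chain. C8 is the methylene carbon bonded to O2, C9 is its neighbour with one hydrogen, and C7 is the terminal methylene, joined to C9 by the double bond. S6 is drawn as a stereocentre.

What is the molecule on the right? S6 now carries four partners: O2 and the unlabelled oxygen, each by a double bond, the benzyl group, and C7. The allyl chain hangs from S6 through C7, and C8 is now the terminal methylene. With two oxygens alike, S6 is no stereocentre here.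

Which other bonds change as drawn? C9-C8 rises to a double bond, C7-C9 drops to a single bond, and O2-S6 rises to a double bond.

Which atoms react? S6, O2, C8, C9 and C7 are the reacting atoms, and at the transition state they form a ring of five atoms.

A reaction energy is the difference between the reactant and the product, each at its lowest located minimum; the two levels differ in how the energy is computed, not in the structures: the geometries are those of B3LYP-D3(BJ)/def2-SVP; the energies are electronic, in the gas phase. For this step the calculation gives a reaction energy of 2.1 kcal/mol at B3LYP-D3(BJ)/def2-SVP and of -12.5 kcal/mol at ωB97M-V/def2-TZVP: the reaction energy shifts by -14.6 kcal/mol; the reaction energy's sign turns between the two levels. In this class, with 97 steps counted, shifts run from -15.5 kcal/mol to -13.5 kcal/mol in eight cases of ten, with a median of -14.6 kcal/mol; this step, one of those counted, lies inside that span. As to a further step of the class, the class's rule gives that step's reaction energy at ωB97M-V/def2-TZVP as the one at B3LYP-D3(BJ)/def2-SVP less 14.6 kcal/mol, allowing 1.1 kcal/mol (how far that span reaches from its median); it is the shift's spread that the margin measures: how near either level comes to the true value is another matter. On this step 2.1 kcal/mol less 14.6 kcal/mol gives -12.5 kcal/mol, which is the value computed at ωB97M-V/def2-TZVP to the tenth.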